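How does this step run, and how far does its barrier depend on the kind of calculation: `C[C:6](N)=[CH2:8].C=[C:9]=[CH:2][CH2:3]N>>C=[C:9](/[CH:2]=[CH:3]\N)[C:6](C)(N)[CH3:8]`?

Start with the groups as drawn. C6 carries a methyl group and an amino group, and it is doubly bonded to the methylene end C8. The second molecule is an allene: C9 is its central carbon, with a terminal methylene on one side and C2, bearing one hydrogen, on the other. C2 is joined to C3, and C3 carries an amino group and the hydrogen H3. In this step, as in every member of its class, a carbon-carbon bond forms, a carbon-hydrogen bond forms, a carbon-hydrogen bond breaks, a carbon-carbon single bond becomes a double bond and two carbon-carbon double bonds become single bonds; the members are steps that start from two molecules, all from a public data set and recomputed here. Membership goes by the changing bonds and by which of them share an atom, not by what else the molecules bear; the largest member has 10 non-hydrogen atoms.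

Now take the named atoms in turn. C6-C9 forms, joining the two molecules. C3-H3 breaks and C8-H3 forms in the same step, carrying H3 across to the methylene end of the first molecule. C2-C3 rises to a double bond, while C9-C2 and C6-C8 each drop to a single bond. At the saddle point the reacting atoms form a ring of six atoms. In the product, C6 bears two methyl groups, the amino group and C9, and C3 bears the amino group and one hydrogen.

Electronic energies in the gas phase, barriers from the separated molecules; both levels on geometries from B3LYP-D3(BJ)/def2-SVP. At B3LYP-D3(BJ)/def2-SVP this step's barrier is 29.0 kcal/mol, at ωB97M-V/def2-TZVP 40.5 kcal/mol: a move by +11.5 kcal/mol. Eight of ten of the 41 steps of its class computed alike show a move between +7.5 kcal/mol and +10.1 kcal/mol, with a median of +8.4 kcal/mol: this step lies over the upper end of that span. For a next step of this class computed alike: add the class's median to the barrier at B3LYP-D3(BJ)/def2-SVP and allow for 1.7 kcal/mol: in eight of ten or more of these steps the sum lay that near the barrier at ωB97M-V/def2-TZVP. If nothing is added, this step's barrier at B3LYP-D3(BJ)/def2-SVP is 11.5 kcal/mol off the one at ωB97M-V/def2-TZVP; with the median added the sum reads 37.4 kcal/mol and misses by 3.1 kcal/mol: outside the allowance. This step belongs to the 41 steps counted.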